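In `[CH:7]#[C:2]CCc1ccccc1`, the triple bond stands at the end of a chain: C7 carries one hydrogen, and C2 carries a two-carbon link that ends in a phenyl ring. In `C[B:4](C)[Cl:6]`, B4 carries two methyl groups and Cl6. The reaction as drawn is `c1ccc(CC[C:2]#[CH:7])cc1.C[B:4](C)[Cl:6]>>C[B:4](C)/[C:2](CCc1ccccc1)=[CH:7]\[Cl:6]`. The step drawn here, read from left to right, is a haloboration of an alkyne, boron and the halogen adding to one side over four centres. Two bonds form, C2-B4 and C7-Cl6, and B4-Cl6 breaks. C2-C7 is drawn triple on the left and double on the right. How high is the saddle point between these two ends? And how far does the quoted number move from one kind of energy to the next? Every number below belongs to one and the same saddle point.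

For the figures that follow, unless something else is named, an energy here is an electronic energy at ωB97M-V/def2-TZVP on geometries from B3LYP-D3(BJ)/def2-SVP in the gas phase and a barrier is counted from the separated molecules. The bare electronic energy is the starting point, and here the step has a barrier that comes to 19.0 kcal/mol above the separated molecules, in electronic energy at ωB97M-V/def2-TZVP//B3LYP-D3(BJ)/def2-SVP in the gas phase. Zero-point energy is the next term to bring in. With it, the step has a barrier that comes to 20.4 kcal/mol above the separated molecules, in electronic energy with zero-point energy at ωB97M-V/def2-TZVP//B3LYP-D3(BJ)/def2-SVP in the gas phase. The shift can also be read at the level of the geometries: at B3LYP-D3(BJ)/def2-SVP in the gas phase, electronic energy with zero-point energy in place of electronic energy raises the barrier, counted from the separated molecules, by 1.4 kcal/mol. What does enthalpy make of the same saddle point? The calculation assigns the step a barrier that comes to 19.6 kcal/mol above the separated molecules, in enthalpy at ωB97M-V/def2-TZVP//B3LYP-D3(BJ)/def2-SVP in the gas phase. Its companion at the geometry level is a clause of its own: at B3LYP-D3(BJ)/def2-SVP in the gas phase, enthalpy in place of electronic energy moves the barrier, counted from the separated molecules, by 0.6 kcal/mol: the two values count as about the same. The next question concerns free energy. With harmonic modes, the step has a barrier that comes to 34.1 kcal/mol above the separated molecules, in free energy (harmonic, 1 atm) at ωB97M-V/def2-TZVP//B3LYP-D3(BJ)/def2-SVP in the gas phase. How much hangs on the treatment of the low modes? Treated after Grimme, they give a barrier that comes to 34.4 kcal/mol above the separated molecules, in free energy (low modes after Grimme, 1 atm) at ωB97M-V/def2-TZVP//B3LYP-D3(BJ)/def2-SVP in the gas phase.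

One choice remains, the standard state. The standard state of a free energy for dissolved species is a fixed concentration of each molecule, in place of a fixed pressure of a gas. On that footing, the harmonic free energy gives a barrier that comes to 32.2 kcal/mol above the separated molecules, in free energy (harmonic, 1 M) at ωB97M-V/def2-TZVP//B3LYP-D3(BJ)/def2-SVP in the gas phase. With the low modes after Grimme, the figure is a barrier that comes to 32.5 kcal/mol above the separated molecules, in free energy (low modes after Grimme, 1 M) at ωB97M-V/def2-TZVP//B3LYP-D3(BJ)/def2-SVP in the gas phase.

Where does the step lead? The step has a reaction energy that comes to -6.4 kcal/mol between the minima at the two ends of the path, in electronic energy at ωB97M-V/def2-TZVP//B3LYP-D3(BJ)/def2-SVP in the gas phase. It also shows a reaction energy that comes to -8.2 kcal/mol between the minima at the two ends of the path, in electronic energy at B3LYP-D3(BJ)/def2-SVP in the gas phase.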